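Which bonds have to be made and which have to change in `O=[C:7]=[CH2:3].CCO[CH:2]=[CH2:4]>>CCO[C@@H:2]1[C:7](=O)[CH2:3][CH2:4]1`, and what does each of the atoms C2, C3, C4 and C7 carry on either side of the arrow?

As drawn, from left to right, this step is a [2+2] cycloaddition of a ketene with an alkene to a cyclobutanone.

The bonds to be made are C3-C4 and C7-C2, and the bonds to be changed are C3-C7 and C2-C4. Two bonds form and none breaks. C3-C7 drops to a single bond, and C2-C4 drops to a single bond.

The ketene `[CH2:3]=[C:7]=O` supplies C7 and C3. C7 carries no hydrogen: it stands between the oxygen and C3 and is double-bonded to both. C3 is a methylene end with two hydrogens. The alkene `[CH2:4]=[CH:2]OCC` supplies C2 and C4. C2 carries one hydrogen and the oxygen of the ethoxy group, and C4 is a methylene end with two hydrogens. Each molecule brings one carbon-carbon double bond to the step: C3-C7 in the ketene and C2-C4 in the alkene. The pairing as drawn joins C7 to the alkene carbon that bears the ethoxy group, and C3 to the methylene end of the alkene. The carbon-oxygen double bond at C7 and the ethoxy group stay as drawn.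

What is new in the product `CCO[C@H:2]1[CH2:4][CH2:3][C:7]1=O` is a four-membered carbon ring, running C2, C7, C3, C4 and back to C2. C7 is now a ring ketone carbon, and C3 and C4 are ring methylene groups. C2 keeps its hydrogen and its ethoxy group, stands next to the ketone carbon, and is now a stereocentre, drawn as one enantiomer.

Counted from the separated molecules; in this class two molecules meet at the saddle point; all at B3LYP-D3(BJ)/def2-SVP, geometries and harmonic frequencies too, as ideal gases at 298.15 K and 1 atm each. From electronic to Gibbs free energy a barrier adds three changes: zero-point energy, thermal enthalpy, and entropy times minus the temperature. This reaction's barrier: 32.4 kcal/mol in electronic energy, 46.6 kcal/mol in free energy; the correction is +14.2 kcal/mol. By itself the entropy term is +13.1 kcal/mol: two molecules that moved freely are one unit at the saddle point, and that motion is now vibration. 86 reactions counted for the class: a median correction of +14.1 kcal/mol, four in five between +12.9 kcal/mol and +14.9 kcal/mol; here it lies inside that range. Adding 14.1 kcal/mol to the electronic barrier of each of these reactions gave the one in free energy to within 1.2 kcal/mol in at least four cases in five: the margin to keep. Here: 32.4 kcal/mol plus 14.1 kcal/mol makes 46.5 kcal/mol, against 46.6 kcal/mol computed: 0.1 kcal/mol apart, inside the margin.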